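Question: which bonds have to be made and broken in the step `N#C[C:3]1=[CH:4]CC[CH:8]=[CH:9]1.O=[N+]([O-])[C:1]#[C:2]C(F)(F)F>>N#C[C:3]1=[CH:9][C@H:8]2CC[C@@H:4]1[C:1]([N+](=O)[O-])=[C:2]2C(F)(F)F`, with C4-C1 and C8-C2 as the new links?

The step drawn here, read from left to right, is a Diels-Alder reaction with an alkyne as the dienophile.

Answer: two bonds form, C4-C1 and C8-C2, and each joins an end of the diene to a carbon of the alkyne. The diene is a six-membered carbon ring with double bonds at C4-C3 and C9-C8, which are joined through the single bond C3-C9. Two methylene groups link C4 and C8 along the other side of the ring. C3 carries the cyano group, while C4, C8 and C9 each carry one hydrogen. The dienophile is an alkyne with a substituent at each end: C1 carries the nitro group and C2 carries the trifluoromethyl group. No pair of bonded atoms comes apart in this step. C4-C3 drops to a single bond, and C9-C8 drops to a single bond. C3-C9 rises to a double bond. C1-C2, a triple bond on the reactant side, is a double bond on the product side. The product is one bicyclic molecule with C4 and C8 as its bridgeheads, each bonded to one hydrogen. Three bridges link these two atoms: the two methylene groups, C3 and C9 with their double bond, and C1 and C2 with theirs. The product is drawn with a defined configuration at C4 and at C8.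

The geometries come from B3LYP-D3(BJ)/def2-SVP and stay the same at both levels; the energies are electronic, in the gas phase; reaction energies are differences between the separate, relaxed molecules of the two sides. At M06-2X/def2-TZVP this step's reaction energy is -70.1 kcal/mol; at ωB97M-V/def2-TZVP it is -73.6 kcal/mol: a shift of -3.5 kcal/mol. Among the 121 steps counted for this class, shifts run from -5.1 kcal/mol to -3.3 kcal/mol in eight cases of ten, with a median of -4.1 kcal/mol; among those counted, this step lies inside that span. For a further step in this class, the class's rule gives its reaction energy at ωB97M-V/def2-TZVP as the one at M06-2X/def2-TZVP less 4.1 kcal/mol, give or take 1.0 kcal/mol (how far the span above reaches from its median); what the margin covers is the shift's spread among the counted steps, not the error of either level. Applied to this step, the rule turns -70.1 kcal/mol into -74.2 kcal/mol (less 4.1 kcal/mol); the value computed at ωB97M-V/def2-TZVP is -73.6 kcal/mol; the difference, 0.6 kcal/mol, is inside the margin.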